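Problem as set: for `[H]/[C-:4]=[C:3](\[O:6]C)[NH+:1](C)C>>C[OH:6].C[N:1](C)[C:3]#[CH:4]`, how high is the barrier and what is the reaction energy? The reactant is `[H]/[C-]=C(\OC)[NH+](C)C`, and the products are methanol `CO` and `C#CN(C)C`. Bond orders (Wiberg, IAO basis) and IAO charges are ours, at B3LYP-D3(BJ)/def2-SVP on the geometries of the RGD1 data set. The saddle point and the energies are that set's own: electronic energies at B3LYP-D3/TZVP in the gas phase, each side as the set optimised it, each molecule on its own. The set assigned the saddle point to this reaction with a trained classifier, and it reports no path followed from it at a DFT level.

Solution. Read the drawn structures. C4 carries a formal negative charge, and N1 a formal positive charge and the hydrogen H1. C3 sits between them and bears the methoxy oxygen O6. For methanol to come off, C3-O6 breaks, N1-H1 breaks and O6-H1 forms. The reacting atoms N1, C3, O6 and H1 make a ring of four atoms at the transition state.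

What would one expect from the structures alone? The forecaster reasoned that both products are neutral, so the collapse of the charged reactant should have a strong drive. The forecaster argued that a four-membered proton relay is geometrically awkward, which should add to the cost. The forecaster thought that the strong push from the carbanion and the acidic ammonium proton should keep that cost down. The forecaster judged the carbanion push to be the main driver, so it expected a stretched carbon-oxygen bond at the saddle point. The proton was expected to be only partly delivered to oxygen and still shared with nitrogen.

Now the geometry of the saddle point, which has lengths of 1.50 Å for O6-H1 and 2.02 Å for C3-O6 and 1.09 Å for N1-H1 at the transition state. On the breaking bond: the forecast of 1.85 Å for C3-O6 is 0.17 Å shorter than the calculated value. The forecast of 1.30 Å for O6-H1 is 0.20 Å shorter than the calculated value. How far has each bond come? C3-O6 has made 64% of its change in bond order, and O6-H1 has made 23% of its change in bond order. For the bond from nitrogen to hydrogen, N1-H1 has made 25% of its change in bond order.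

Then the energies. The calculation gives a barrier of 21.0 kcal/mol above the reactant. As to the height, the blind forecast of 18.0 kcal/mol for the barrier lies 3.0 kcal/mol under the calculated value. The two sides are set apart by a reaction energy that comes to -24.8 kcal/mol. The way back has a 45.8 kcal/mol reverse barrier above the separate products.

In short: a barrier of 21.0 kcal/mol above the reactant at B3LYP-D3/TZVP; a reaction energy of -24.8 kcal/mol at B3LYP-D3/TZVP.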